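`[Pd+:5]<-1([CH2:4][CH2:6]c2ccc([N+](=O)[O-])c(n2)Nc2ccc(cc2)C(=O)O)<-[P:2](CCC[P:3]1(c1ccccc1)c1ccccc1)(c1ccccc1)c1ccccc1`

A: Sitting on Pd5 are P2, P3 and C4, and each phosphorus atom carries two phenyl rings. A chain of three methylene groups ties P2 to P3 and closes a six-membered ring with Pd5.

B: And beyond C4?

A: C4 is a methylene group bonded to C6, and C6 carries H6 and a pyridine ring. That ring bears a nitro group and, on the neighbouring ring carbon, an amino nitrogen that leads to a benzene ring with a carboxylic acid at its far end. Here is the step: `[Pd+:5]<-1([CH2:4][CH2:6]c2ccc([N+](=O)[O-])c(n2)Nc2ccc(cc2)C(=O)O)<-[P:2](CCC[P:3]1(c1ccccc1)c1ccccc1)(c1ccccc1)c1ccccc1>>[PdH+:5]<-1<-2(<-[CH:6](c3ccc(c(n3)Nc3ccc(cc3)C(=O)O)[N+]([O-])=O)=[CH2:4]2)<-[P:3](CCC[P:2]1(c1ccccc1)c1ccccc1)(c1ccccc1)c1ccccc1`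

B: What kind of step is this?

A: The step is a beta-hydride elimination at cationic palladium.

B: Where do the figures come from?

A: OrbMol v2 (a neural network potential) supplied the coordinates and energies.

B: What does the metal hold, and what is the overall charge?

A: In the starting complex Pd5 bears bis(diphenylphosphino)propane. The complex bears a single positive charge in all, and no counterion was included.

B: Which bonds change, and does the drawing hide any contact?

A: As drawn, Pd5-H6 forms, and C6-H6 breaks; C6 joins Pd5 as part of the bound alkene. It is not drawn, but at the start H6 and C6 are already held by Pd5, an agostic contact.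

B: What faces what across the metal?

A: On Pd5, C4 lies opposite P2 at the start and the former H6 opposite P3 at the end; forms with the ligands rearranged were not examined.

B: How does H6 travel?

A: In the starting form C6-H6 is 1.17 Å, at the top of the barrier 1.69 Å. Pd5-H6 is 1.60 Å at the top of the barrier and 1.57 Å in the final form.

B: What do the carbon atoms do meanwhile?

A: Pd5-C6 runs from 2.37 Å in the starting form to 2.26 Å at the top of the barrier. At the top of the barrier Pd5-C4 measures 2.14 Å; it is 2.03 Å in the starting form and 2.29 Å in the final form. At the top of the barrier C4-C6 comes to 1.41 Å; it is 1.50 Å in the starting form and 1.36 Å in the final form.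

B: And the two phosphorus atoms?

A: At the top of the barrier Pd5-P3 reads 2.33 Å; it is 2.25 Å in the starting form and 2.38 Å in the final form. Pd5-P2 stands at 2.30 Å at the top of the barrier, against 2.36 Å in the starting form and 2.25 Å in the final form.

B: What stands behind the energies?

A: OrbMol v2 was fitted to ωB97M-V/def2-TZVPD, and a small network trained at this level on like steps corrected its electronic energies.

B: Which energy do we read, and from which point?

A: Gas-phase electronic energy is meant, counted from the first minimum, where nothing else is named. The step costs a barrier of 6.6 kcal/mol in electronic energy. The barrier rests on a single initial conformer.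

B: What does the free energy give?

A: The step takes a barrier of 6.3 kcal/mol in free energy (298 K, one atmosphere, Grimme's treatment of low modes). The thermal terms were taken from the uncorrected potential.

B: Where does the final form lie?

A: The end lies 4.2 kcal/mol above the start in electronic energy. In free energy at 298 K the end lies at 4.0 kcal/mol against the start.

B: What must a reader keep in mind?

A: In one direction, forward or back, the barrier is near the error of the method. Zero-point energy is left out of the electronic energies, and a hydrogen moves in this step.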